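`CC(C)C[S@@:9](=O)[O:6][CH2:8][CH:2]=[C:5](C)C`

The bonds of this step change inside a ring of five atoms at the saddle point, S9, O6, C8, C2 and C5, in the reaction `CC(C)C[S@@:9](=O)[O:6][CH2:8][CH:2]=[C:5](C)C>>CC(C)C[S:9](=O)([C:5](C)(C)[CH:2]=[CH2:8])=[O:6]`. As drawn, from left to right, this step is a [2,3] rearrangement of an allyl sulfinate to an allyl sulfone.

In the reactant, S9 carries an isobutyl group, a doubly bonded oxygen and O6. O6 is joined to the methylene carbon C8, C8 is joined to C2, and C2 is double-bonded to C5, which bears two methyl groups. In the product, S9 is bonded to C5, C5 holds its two methyl groups and C2, and C8 has become the terminal methylene of a vinyl group. Reading the two sides against each other, C5-S9 forms and C8-O6 breaks. C2-C8 rises to a double bond, C5-C2 drops to a single bond, and O6-S9 rises to a double bond. The three-carbon unit thus ends up attached to sulfur through the opposite end from the one that held oxygen.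

The saddle point and the minima on both sides were optimised at B3LYP-D3(BJ)/def2-SVP, and every other level here is a single point on those geometries. How high is the barrier at the geometry's own level? What do the single points give for this same saddle point? What becomes of the reaction energy? How far does each single-point barrier stand from the value at the geometry's own level?

Unless something else is named, barriers are counted from the reactant at its lowest located minimum and given in electronic energy, in the gas phase, at B3LYP-D3(BJ)/def2-SVP. The step has to cross a barrier that comes to 32.2 kcal/mol in electronic energy above the reactant at its lowest located minimum at B3LYP-D3(BJ)/def2-SVP in the gas phase. A single point on the same structures gives a barrier that comes to 32.3 kcal/mol in electronic energy above the reactant at its lowest located minimum at B3LYP-D3(BJ)/6-31G(d)//B3LYP-D3(BJ)/def2-SVP in the gas phase. Next comes a barrier that comes to 40.5 kcal/mol in electronic energy above the reactant at its lowest located minimum at M06-2X/6-311+G(d,p)//B3LYP-D3(BJ)/def2-SVP in the gas phase. Another single point yields a barrier that comes to 38.4 kcal/mol in electronic energy above the reactant at its lowest located minimum at ωB97X-D/6-311+G(d,p)//B3LYP-D3(BJ)/def2-SVP in the gas phase. Then comes a barrier that comes to 35.3 kcal/mol in electronic energy above the reactant at its lowest located minimum at ωB97X-D/def2-TZVP//B3LYP-D3(BJ)/def2-SVP in the gas phase.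

Now the two ends of the step. The geometry's own level assigns them a 2.9 kcal/mol reaction energy in electronic energy between the reactant and the product, each at its lowest located minimum at B3LYP-D3(BJ)/def2-SVP in the gas phase. The single points on the same minima start with a 1.2 kcal/mol reaction energy in electronic energy between the reactant and the product, each at its lowest located minimum at B3LYP-D3(BJ)/6-31G(d)//B3LYP-D3(BJ)/def2-SVP in the gas phase. Next comes a 1.0 kcal/mol reaction energy in electronic energy between the reactant and the product, each at its lowest located minimum at M06-2X/6-311+G(d,p)//B3LYP-D3(BJ)/def2-SVP in the gas phase. Another single point yields a 0.2 kcal/mol reaction energy in electronic energy between the reactant and the product, each at its lowest located minimum at ωB97X-D/6-311+G(d,p)//B3LYP-D3(BJ)/def2-SVP in the gas phase. Then comes a -9.8 kcal/mol reaction energy in electronic energy between the reactant and the product, each at its lowest located minimum at ωB97X-D/def2-TZVP//B3LYP-D3(BJ)/def2-SVP in the gas phase.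

Back to the saddle point and the barrier, level by level. From B3LYP-D3(BJ)/def2-SVP to B3LYP-D3(BJ)/6-31G(d)//B3LYP-D3(BJ)/def2-SVP the barrier, counted from the reactant at its lowest located minimum, moves by 0.1 kcal/mol: the two values count as about the same; both barriers are in electronic energy in the gas phase. In the same way, from B3LYP-D3(BJ)/def2-SVP to M06-2X/6-311+G(d,p)//B3LYP-D3(BJ)/def2-SVP the barrier, counted from the reactant at its lowest located minimum, rises by 8.3 kcal/mol; both barriers are in electronic energy in the gas phase. For the next single point, from B3LYP-D3(BJ)/def2-SVP to ωB97X-D/6-311+G(d,p)//B3LYP-D3(BJ)/def2-SVP the barrier, counted from the reactant at its lowest located minimum, rises by 6.2 kcal/mol; both barriers are in electronic energy in the gas phase. Finally, from B3LYP-D3(BJ)/def2-SVP to ωB97X-D/def2-TZVP//B3LYP-D3(BJ)/def2-SVP the barrier, counted from the reactant at its lowest located minimum, rises by 3.1 kcal/mol; both barriers are in electronic energy in the gas phase.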